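`Cl[C:4]#[N+:7][O-:8].COC(=O)[C:9](Br)=[CH2:2]`

Start with the bonds, class. Two new bonds are needed: C4-C9 forms and O8-C2 forms. You can read the partners straight from the drawings: `Cl[C:4]#[N+:7][O-:8]` carries a chlorine on C4, then N7 with a positive formal charge and O8 with a negative one; `COC(=O)[C:9](Br)=[CH2:2]` has a methylene end, C2, and next to it C9, which bears both the bromine and the ester group. What else has to give way? C4-N7 drops to a double bond, and C9-C2 drops to a single bond. The product is `COC(=O)[C@@:9]1(Br)[C:4](Cl)=[N:7][O:8][CH2:2]1`, where C9 has four different neighbours and is a stereocentre.

What does the saddle point look like? The reacting atoms form a ring of five atoms there, with the ester carbonyl group s-cis to the reacting C9-C2 double bond.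

Now you need an energy, and an energy always belongs to some level. Here is the convention for everything I say from now on: the level is B3LYP-D3(BJ)/def2-SVP in the gas phase and the energies are given in electronic energy, unless something else is named; a barrier is counted from the separated molecules. The saddle point and the minima on both sides were optimised at that level, and every other level is a single point on those structures.

How high is the climb at the geometry's own level? The calculation finds a barrier of 4.0 kcal/mol in electronic energy above the separated molecules at B3LYP-D3(BJ)/def2-SVP in the gas phase. And what does ring closure return? You get a reaction energy of -49.8 kcal/mol in electronic energy between the separate, relaxed molecules of the two sides at B3LYP-D3(BJ)/def2-SVP in the gas phase.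

How does the number look at the other levels? Take the neighbour without the dispersion term and with another basis set. This single point yields a barrier of 10.8 kcal/mol in electronic energy above the separated molecules at B3LYP/6-31G(d)//B3LYP-D3(BJ)/def2-SVP in the gas phase. Set against B3LYP-D3(BJ)/def2-SVP, B3LYP/6-31G(d)//B3LYP-D3(BJ)/def2-SVP raises the barrier, counted from the separated molecules, by 6.8 kcal/mol, both in electronic energy in the gas phase. The accompanying value for the whole step is a reaction energy of -46.7 kcal/mol in electronic energy between the separate, relaxed molecules of the two sides at B3LYP/6-31G(d)//B3LYP-D3(BJ)/def2-SVP in the gas phase.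

Next, you change only the basis set. Computed this way, the step has a barrier of 6.8 kcal/mol in electronic energy above the separated molecules at B3LYP-D3(BJ)/def2-TZVP//B3LYP-D3(BJ)/def2-SVP in the gas phase. Set against B3LYP-D3(BJ)/def2-SVP, B3LYP-D3(BJ)/def2-TZVP//B3LYP-D3(BJ)/def2-SVP raises the barrier, counted from the separated molecules, by 2.9 kcal/mol, both in electronic energy in the gas phase. Beside it stands a reaction energy of -45.4 kcal/mol in electronic energy between the separate, relaxed molecules of the two sides at B3LYP-D3(BJ)/def2-TZVP//B3LYP-D3(BJ)/def2-SVP in the gas phase.

Which level remains? The last single point comes out with a barrier of 8.8 kcal/mol in electronic energy above the separated molecules at ωB97M-V/def2-TZVP//B3LYP-D3(BJ)/def2-SVP in the gas phase and a reaction energy of -55.5 kcal/mol in electronic energy between the separate, relaxed molecules of the two sides at ωB97M-V/def2-TZVP//B3LYP-D3(BJ)/def2-SVP in the gas phase. Set against B3LYP-D3(BJ)/def2-SVP, ωB97M-V/def2-TZVP//B3LYP-D3(BJ)/def2-SVP raises the barrier, counted from the separated molecules, by 4.8 kcal/mol, both in electronic energy in the gas phase.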